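`c1[n:5][c:4]([cH:1]c(c1)-c1ccc(cc1)OC(F)(F)F)[C:3](=[O:6])[NH:2][c:9]1occ[n:8]1`

The carbonyl carbon C3 carries O6, the pyridine carbon C4 and the amide nitrogen N2, and N2 in turn carries H2 and the oxazole carbon C9. In the pyridine ring, N5 and C1 flank C4; in the oxazole ring, N8 and a ring oxygen flank C9. A phenyl ring bearing a trifluoromethoxy group hangs from the far side of the pyridine ring, well away from the amide. The whole molecule is drawn here: `c1[n:5][c:4]([cH:1]c(c1)-c1ccc(cc1)OC(F)(F)F)[C:3](=[O:6])[NH:2][c:9]1occ[n:8]1`. No bond forms or breaks: this is a turn about the bond from carbon to nitrogen in an N-aryl amide. Turning about C3-N2 carries H2 and the oxazole ring around the axis, while O6 and the pyridine ring stay behind. The energies and coordinates were obtained with a neural network potential, OrbMol v2.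

The drawing leaves several matters open. Which group faces O6 at each end of the path? How far does C3-N2 stretch when the turn is half done? Does N2 keep its shape on the way? What becomes of the contact between H2 and N5? Do the pyridine and oxazole rings stay still while the amide turns? How much energy does the passage cost, and how do the ends compare?

At the outset C9 stands on the side of O6, and at the finish H2 does. Torsions about the axis follow the turn. The torsion O6-C3-N2-H2 runs from about 180° at the outset to 68° at the top and to about 10° at the finish. At the top the torsion angle O6-C3-N2-C9 comes to -65°; it is about 0° at the outset and about -165° at the finish. At the top both groups on N2 lean toward O6, one on each face of the carbonyl plane. The bond that turns and the centre at its nitrogen end come next. At the top C3-N2 comes to 1.44 Å; it is 1.37 Å at the outset and 1.37 Å at the finish. The sum of the three bond angles at N2 is 360° at the outset, about 345° at the top and 360° at the finish. The bond on the carbonyl side serves as a reference. C3-C4 measures 1.50 Å at the top, against 1.51 Å at the outset and 1.50 Å at the finish. The amide hydrogen and the pyridine nitrogen are followed by their distance. H2···N5 passes from 2.2 Å at the outset to 3.3 Å at the top and to 3.8 Å at the finish. N2-C9 turns as well on the way. The tilt about N2-C9, counted from flat, is about 5° at the outset, about 30° at the top and about 40° at the finish. The pyridine ring has its own motion relative to the carbonyl. At the outset the twist about C3-C4 (zero when flat) is about 0°, at the top about 5°, at the finish about 25°.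

The energies remain. The scale is gas-phase electronic energy, from the starting minimum, save where noted. The passage crosses a saddle point 18.7 kcal/mol above the start in electronic energy, and the same crossing carries a barrier of 17.9 kcal/mol in free energy at 298 K, Grimme's treatment of low modes. The barrier belongs to a single starting conformer. The end lies 5.5 kcal/mol above the start in electronic energy, and in free energy at 298 K the end lies at 5.4 kcal/mol against the start. The potential approximates ωB97M-V in def2-TZVPD. From the finish, the same saddle point presents a barrier of 13.2 kcal/mol in electronic energy for the way back. Only one of the two paths over the top was followed.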